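A: A first look settles on the sulfur in the ring of this drawing: `COC(=O)[C:8]1=[C:5]([N+](=O)[O-])[CH2:4][S:2](=O)(=O)[CH2:6]1>>COC(=O)[C:8]([C:5]([N+](=O)[O-])=[CH2:4])=[CH2:6].O=[S:2]=O`.

B: What is bonded to it?

A: S2 carries two oxygens and joins the methylene ends C4 and C6. The ring has five atoms. C5 and C8 share the double bond, C5 bears the nitro group and C8 bears the ester group.

A: The step drawn here, read from left to right, is a cheletropic loss of sulfur dioxide from a 3-sulfolene to a diene.

B: Which bonds are involved?

A: C4-S2 and C6-S2 break. C4-C5 rises to a double bond, C8-C6 rises to a double bond, and C5-C8 drops to a single bond.

B: How did the forecaster read that?

A: The forecaster reasoned that the two bonds would break in one concerted motion. It thought that the cost would lie in stretching two carbon-sulfur single bonds and reorganising the pi system.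

B: And the nitro and ester groups?

A: The forecaster judged that their effect on the barrier would be modest, because they would stand off the breaking bonds. It expected a barrier a little above that of the ring without them. It reasoned, mistakenly, that withdrawing groups should slightly disfavour electron density building at the neighbouring ring ends, when such groups in fact stabilise nearby electron density.

B: What about the two stretched bonds?

A: The forecaster expected a nearly synchronous transition state, since it saw two withdrawing groups on opposite alkene carbons. Both bonds should stretch by a similar amount. C4-S2 beside the nitro-bearing carbon should end up marginally longer than C6-S2.

B: Where along the path?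

A: The forecaster judged the step modestly uphill in electronic energy, so it expected a central transition state midway between reactant and products.

B: Now the calculation. How high is the climb?

A: Unless something else is named, an energy here is an electronic energy at ωB97M-V/def2-TZVP on geometries from B3LYP-D3(BJ)/def2-SVP in the gas phase, and a barrier is counted from the reactant at its lowest located minimum. For this ring the calculation gives a barrier of 33.7 kcal/mol in electronic energy above the reactant at its lowest located minimum at ωB97M-V/def2-TZVP//B3LYP-D3(BJ)/def2-SVP in the gas phase. The blind forecast of 37.0 kcal/mol for the barrier in electronic energy above the reactant at its lowest located minimum at ωB97M-V/def2-TZVP//B3LYP-D3(BJ)/def2-SVP in the gas phase was 3.3 kcal/mol too high.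

B: And the step as a whole?

A: It comes with an 11.2 kcal/mol reaction energy in electronic energy between the separate, relaxed molecules of the two sides at ωB97M-V/def2-TZVP//B3LYP-D3(BJ)/def2-SVP in the gas phase.

B: What does the saddle point look like?

A: The optimised structure has a single imaginary frequency of 330i cm-1. On the side of the nitro group, the calculation has C4-S2 measuring 1.84 Å at the reactant end of the path and C4-S2 measuring 2.30 Å at the transition state. The forecast of 2.36 Å for C4-S2 was 0.06 Å too long, which counts as a hit.

B: And across the ring?

A: The computed structures show C6-S2 measuring 1.85 Å at the reactant end of the path and C6-S2 measuring 2.36 Å at the transition state. The forecast of 2.33 Å for C6-S2 was 0.03 Å too short, which counts as a hit. Side by side, C4-S2 at the transition state, 2.30 Å, is shorter than C6-S2, 2.36 Å. The guess that C4-S2 would be marginally the longer of the two does not hold.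

B: What lies beyond the lengths?

A: Bond orders are Wiberg bond orders in the IAO basis and charges are IAO charges, at B3LYP-D3(BJ)/def2-SVP. The two breaking bonds show a C4-S2 bond order of 0.35 at the transition state and a C6-S2 bond order of 0.32. The carbon frame holds a C4-C5 bond order of 1.36, a C8-C6 bond order of 1.39 and a C5-C8 bond order of 1.39.

B: And the motion through the saddle point?

A: Of the stretching of the two breaking bonds in the imaginary mode, C4-S2 makes up 50%. Along the path C6-S2 and C4-S2 change together, and the path has a single stage.

B: Where does the saddle point stand on the path?

A: C4-S2 has made 52% of its change in bond order at the transition state, and C6-S2 has made 57% of its change in bond order. The two breaking bonds have made 55% of their change in bond order on average. The blind forecast that the transition state would be central holds: the saddle point is central.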